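Question: for `[NH:6]=[CH2:3].C#[C:2][CH:8](C)[NH2:9]>>[H]/[N:9]=[CH:8]\C.C#[C:2][CH2:3][NH2:6]`, estimate from the structures alone how high the barrier is, how long the two partial carbon-carbon bonds are at the saddle point and where the saddle point stands between the two sides, and then set the estimate against the calculation.

The forecaster thought at once of a group transfer in which one imine is used up and another is made. The reactants are `[NH:6]=[CH2:3]` and `C#[C:2][CH:8](C)[NH2:9]`, the products `[H]/[N:9]=[CH:8]\C` and `C#[C:2][CH2:3][NH2:6]`. Between the drawn structures, C3-C2 and N6-H9 form, while C2-C8 and H9-N9 break. C8-N9 rises to a double bond, and C3-N6 drops to a single bond. The reacting atoms form a ring of six atoms at the transition state.

The forecaster reasoned that the two sides should differ only slightly in energy, since an imine stands on each. It expected the product side to be somewhat the more stable, because the new imine carries a methyl group on its carbon. The forecaster concluded that the transition state would be central.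

On the barrier, the forecaster argued that a strong bond between an alkyne carbon and a saturated carbon would have to be given up. It reasoned that the migrating carbon could not bridge two carbons comfortably, because it should have only one orbital pointing along the alkyne axis. The forecaster pictured an acetylide-like carbon between two iminium-like carbons, with the proton shared by the two nitrogens. Such a separation of charge was expected to be costly without a surrounding medium. The forecaster judged that the proton transfer between the nitrogens would be the easy part. Steps of this kind with a migrating carbon were thought to have high barriers, and the forecaster expected the same here.

On the geometry, the forecaster reasoned that both partial carbon-carbon bonds should be long, because the migrating carbon would be shared between two centres. It thought that the methyl-bearing C8 would carry cationic character better than C3. The forecaster inferred that C2-C8 would be slightly the longer of the two.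

The RGD1 data set gives the saddle point and the energies: electronic energies at B3LYP-D3/TZVP in the gas phase, each side as the set optimised it, each molecule on its own. Ours, on the set's geometries, are the bond orders (Wiberg, IAO basis) and the IAO charges, at B3LYP-D3(BJ)/def2-SVP. The set assigned the saddle point to this reaction with a trained classifier, and it reports no path followed from it at a DFT level.

The geometry of the six-membered ring comes before the energies. In the optimised saddle point the new carbon-carbon contact appears as C3-C2 at 1.73 Å at the transition state. For this bond, the forecast of 2.05 Å for C3-C2 came out 0.32 Å too long. The carbon-carbon bond that breaks is found as C2-C8 at 1.80 Å. The forecast of 2.10 Å for C2-C8 came out 0.30 Å too long. The proton between the two nitrogens shows N6-H9 at 1.32 Å and H9-N9 at 1.23 Å.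

The bond orders say how much of each bond is present in this picture. Around the migrating carbon the analysis has C3-C2 with a bond order of 0.68 and C2-C8 with a bond order of 0.61. Around the proton stand N6-H9 with a bond order of 0.42 and H9-N9 with a bond order of 0.50. The two carbon-nitrogen bonds of the ring have C8-N9 with a bond order of 1.31 and C3-N6 with a bond order of 1.30.

Each bond order can be set against its values on the two sides. For the carbon-carbon pair, C3-C2 stands at 66% of its change in bond order, and C2-C8 stands at 41% of its change in bond order. For the proton, N6-H9 stands at 45% of its change in bond order, and H9-N9 stands at 46% of its change in bond order. At the transition state, C3-C2 is further along than C2-C8. Over all four, on average the four forming and breaking bonds stand at 49% of their change in bond order at the transition state. As to where the saddle point stands, the blind forecast that the transition state would be central holds: this is a central transition state.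

Now the energies. The two sides are separated by a reaction energy of -4.0 kcal/mol. The back reaction has a 48.6 kcal/mol reverse barrier above the separate products. In the forward direction the data set has a barrier of 44.6 kcal/mol above the separate reactants. Against that value, the blind forecast of 60.0 kcal/mol for the barrier came out 15.4 kcal/mol too high. A second calculation, at the more reliable ωB97M-V/def2-TZVP//B3LYP-D3(BJ)/def2-SVP and with each molecule at its lowest located minimum, gives this step a forward barrier of 53.3 kcal/mol.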